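The forecaster could see two drawn molecules, the list of bonds that change, and the method that was going to be used. It could see no energy, no optimised geometry and no bond order. Everything it said had to come out of the drawings.

The drawings themselves are quickly read. Partner A is `[CH2:5]=[N+:2](C)[N-:6]C(=O)OC`, which bears N2, C5 and N6, and partner B is `C[C:1]#[C:7]COC`, which bears C1 and C7. In partner A the methylene carbon C5 is double-bonded to the positively charged nitrogen N2, which carries a methyl group and is joined to the negatively charged nitrogen N6; N6 in turn carries a methyl ester group through its carbonyl carbon. Partner B is an internal alkyne with a methyl group on C1 and a methoxymethyl group on C7. In the product `COC[C:7]1=[C:1](C)[CH2:5][N:2](C)[N:6]1C(=O)OC` a five-membered ring has closed. The bond C5-C1 forms, and the bond N6-C7 forms. The bond C5-N2 drops to a single bond, and what was a triple bond is drawn as a double bond inside the ring.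

From this the forecaster reasoned toward a barrier. It thought that the ester group on N6 would pull electron density away from the nitrogen and would leave partner A calmer in its ground state. The forecaster judged that neither alkyl group on the alkyne would help it electronically, and that both would get in the way of the incoming atoms. A settled partner A meeting an unhelped alkyne should, in the forecaster's view, give a barrier toward the upper end of what additions of this kind show. It expected the tightening of motions on the way from the complex to the transition state to cost further free energy.

On the geometry, the forecaster mistook C5 for the more nucleophilic end of partner A (in an azomethine imine like this, that end is the terminal nitrogen N6) and argued that C1 should be the more open carbon of the alkyne. It therefore expected the carbon-carbon distance to be the shorter of the two at the transition state. The nitrogen end, with its ester group and the methoxymethyl neighbour on C7, was expected to keep the greater distance. As for the position on the path, the forecaster reasoned that a strong driving force and a hard climb would balance, and it guessed a central transition state.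

Now to the computed structures, geometry to begin with. The path runs in one stage. At its top the optimised structure has C5-C1 measuring 2.20 Å at the transition state. The forecast of 2.20 Å for C5-C1 came out exactly right, which counts as a hit. The other new contact appears as N6-C7 measuring 2.36 Å. For this nitrogen-carbon distance, the forecast of 2.35 Å for N6-C7 came out 0.01 Å too short, which counts as a hit. Once the ring is closed, the calculation finds C5-C1 measuring 1.51 Å at the product end of the path and N6-C7 measuring 1.43 Å.

The energies need a convention: unless something else is named, an energy here is a free energy (harmonic, 1 atm) at ωB97M-V/def2-TZVP on geometries from B3LYP-D3(BJ)/def2-SVP in the gas phase, and a barrier is counted from the complex of the two partners. The climb comes out as a 17.8 kcal/mol barrier in free energy (harmonic, 1 atm) above the complex of the two partners at ωB97M-V/def2-TZVP//B3LYP-D3(BJ)/def2-SVP in the gas phase. The blind forecast of 24.0 kcal/mol for the barrier in free energy (harmonic, 1 atm) above the complex of the two partners at ωB97M-V/def2-TZVP//B3LYP-D3(BJ)/def2-SVP in the gas phase came out 6.2 kcal/mol too high. Beyond the top lies the ring, with a reaction energy in free energy (harmonic, 1 atm) between the minima at the two ends of the path at ωB97M-V/def2-TZVP//B3LYP-D3(BJ)/def2-SVP in the gas phase that comes to -48.5 kcal/mol.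

What remains is how far the bonding has come at the top of the path. A word on the measures used: the bond orders are of Wiberg's kind, in the IAO basis and the charges are IAO charges, at B3LYP-D3(BJ)/def2-SVP. On that scale C5-C1 has covered 31% of the way to its product bond order at the transition state, and N6-C7 has covered 21% of the way to its product bond order. The bonds already present in the two partners show up as C5-N2 with a bond order of 1.43 and C1-C7 with a bond order of 2.46. Over both new bonds, the two forming bonds have made 26% of their change in bond order on average. On the position of the transition state along the path, the blind forecast that the transition state would be central does not hold: the transition state is early.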